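`C[C:8](C(F)(F)F)=[CH2:10].O=[N+]([O-])c1cccc([C:6](=[O:2])[O:3][OH:9])c1>>C[C@@:8]1(C(F)(F)F)[CH2:10][O:9]1.O=[N+]([O-])c1cccc([C:6]([OH:2])=[O:3])c1`

`C[C:8](C(F)(F)F)=[CH2:10].C1CC1[C:6](=[O:2])[O:3][OH:9]>>C[C@:8]1(C(F)(F)F)[CH2:10][O:9]1.C1CC1[C:6]([OH:2])=[O:3]`

Read from left to right, both reactions drawn here are of one class: each is an epoxidation of an alkene by a peracid (the Prilezhaev reaction).

Same in the 3-nitrophenyl member and the cyclopropyl member: the alkene and the peroxy end of the peracid. The alkene has C8 carrying a methyl group and a trifluoromethyl group, double-bonded to the methylene carbon C10. The peracid has the chain C6, O3, O9, H9, with C6 also double-bonded to O2. O9 is the oxygen handed over to the alkene.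

Bond changes, the same for both members: C10-O9 forms and C8-O9 forms, O9-O3 breaks and O9-H9 breaks, and H9-O2 forms. C10-C8 drops to a single bond, C6-O2 drops to a single bond, and O3-C6 rises to a double bond.

The one change is the group on C6. The 3-nitrophenyl member has a benzene ring there, with a nitro group meta to the point of attachment. The cyclopropyl member has a ring of three carbons there. As drawn, C6 itself forms and breaks no bond, and it sits next to O2, which gains a bond, and O3, which loses one. No bond inside the varied group changes.

Products: the epoxide, its ring closed over C8, C10 and O9, and a carboxylic acid, with the former H9 on O2 and C6 double-bonded to O3. That acid keeps on C6 the varied group of its member.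

All barriers here come from one level, B3LYP-D3(BJ)/def2-SVP, in the gas phase; both kinds of energy are computed on one set of geometries, optimised at B3LYP-D3(BJ)/def2-SVP, with the harmonic frequencies from there; both members' barriers are counted from the separated molecules; at 1.0 kcal/mol or less a gap counts as too close to call; 298.15 K and 1 atm, ideal gas, are the conditions of the free energies; two freely moving molecules have become one body at the saddle point, which trades translation and rotation for vibration, and the free energy counts this trade where the electronic energy does not.

The 3-nitrophenyl member comes to a barrier of 13.6 kcal/mol in electronic energy, the cyclopropyl member to one of 15.5 kcal/mol; the 3-nitrophenyl member's is the lower by 1.9 kcal/mol.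

For the 3-nitrophenyl member the barrier in free energy is 24.5 kcal/mol, for the cyclopropyl member it is 26.5 kcal/mol; the 3-nitrophenyl member's is the lower by 2.0 kcal/mol.

Going from electronic energy to free energy, the barrier of the 3-nitrophenyl member moves by +10.9 kcal/mol, that of the cyclopropyl member by +11.0 kcal/mol; the cyclopropyl member's barrier less the 3-nitrophenyl member's makes a gap of +1.9 kcal/mol before the change and of +2.0 kcal/mol after, a move of 0.1 kcal/mol.

Among 551 counted pairs that 404 reactions of the class form, barriers move by 10.9 kcal/mol in the median, gaps by 0.3 kcal/mol, each taken without its sign; in eight of ten pairs the gap moves by 0.8 kcal/mol at most; of the 390 pairs whose gap is called in electronic energy, the order in free energy is the same in 361, the reverse in none and too close to call in 29; this pair is among those counted.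

When a further pair of the class is taken up, what the gap is in electronic energy serves as the estimate in free energy, and eight of ten stay within 0.8 kcal/mol of that; the barriers themselves move at least twice as far: 10.9 kcal/mol in the median against 0.3 kcal/mol; these numbers are on the change of the kind of energy alone, not on how true the harmonic treatment is.

This pair's own move of the gap, 0.1 kcal/mol, lies within the 0.8 kcal/mol that covers eight cases of ten; the order of the two holds, with the 3-nitrophenyl member the lower in electronic energy as in free energy.

How often such an estimate holds was counted on some computed cases of the class; for further cases it may hold less often.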